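The step lies on the page: `[CH2:4]=[S+:9][O-:2].O=C(c1ccco1)[CH:1]=[CH2:6]>>O=C(c1ccco1)[C@@H:1]1[O:2][S:9][CH2:4][CH2:6]1`. The forecaster thought at once of the terminal carbon C4 as the nucleophilic end of the three-atom unit.

As drawn, from left to right, this step is a 1,3-dipolar cycloaddition of a sulfine (a thiocarbonyl oxide) to an alkene. Partner A is `[CH2:4]=[S+:9][O-:2]`, which bears O2, C4 and S9, and partner B is `[CH2:6]=[CH:1]C(=O)c1ccco1`, which bears C1 and C6.

I read the drawing next. C4 is a methylene end, joined to S9. S9 carries O2. The other molecule ends in the methylene carbon C6, double-bonded to C1. C1 bears the carbonyl group, and the furan ring sits on the carbonyl carbon. Two bonds form: C4-C6 and O2-C1. C4-S9 drops to a single bond. C6-C1 drops to a single bond. The drawn product holds a five-membered ring of C1, O2, S9, C4 and C6. The carbonyl group stays outside that ring, on C1.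

Now I follow the forecast as it ran. The forecaster reasoned that the negative oxygen would push electron density through sulfur onto C4. It reasoned that the acyl group on C1 would make C6 the electron-poor terminus. The forecaster expected O2 to be only a weak electrophilic partner for C1. It concluded that C4 donating into C6 should be the main interaction. The forecaster expected C4-C6 to be well ahead of O2-C1 at the saddle point. It expected C4-C6 to be the shorter contact and O2-C1 the longer one.

The barrier came next in that reasoning. The forecaster reasoned that the carbonyl conjugated with the alkene would lower the empty orbital of the alkene. It expected a small, reactive dipole and an activated acceptor to leave a modest orbital gap. A low barrier should come of that.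

Then the position of the saddle point. The forecaster argued that both forming bonds should still be long relative to their final lengths. It expected the alkene and the dipole to be only mildly distorted. The forecaster concluded that the transition state would be early.

I leave the reasoning there and open the calculation. I start with the saddle point itself. The calculation finds a single imaginary frequency of 407i cm-1. The path runs in one stage. Of the stretching of the two forming bonds in the imaginary mode, C4-C6 makes up 88%.

I take the carbon-carbon contact now. The calculation puts C4-C6 at 2.06 Å at the transition state. The forecast of 2.20 Å for C4-C6 is 0.14 Å longer than the calculated value and counts as a hit.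

The oxygen contact is my next stop. The optimised structure has O2-C1 at 2.43 Å. The forecast of 2.45 Å for O2-C1 is 0.02 Å longer than the calculated value and counts as a hit.

I want the far end of the path for scale. There I find C4-C6 at 1.54 Å at the product end of the path and O2-C1 at 1.42 Å.

Lengths alone leave me short of an answer, and I turn to bonding. The bond orders are of Wiberg's kind, in the IAO basis and the charges are IAO charges, at B3LYP-D3(BJ)/def2-SVP. The bond order of C4-C6 at the transition state, 0.47, is larger than that of O2-C1, 0.23. Next, the bonds already in the partners: a C4-S9 bond order of 1.31 at the transition state, a C6-C1 bond order of 1.48 and an S9-O2 bond order of 1.21.

How far have the forming bonds come? C4-C6 has covered 46% of the way to its product bond order, and O2-C1 has covered 23% of the way to its product bond order. On average the two forming bonds stand at 34% of their change in bond order. I also note a synchronicity of 0.66 at the transition state. Along the path C4-C6 changes before O2-C1. The blind forecast that the transition state would be early holds: the transition state is early.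

Energy remains, and I commit to the convention before any figure. The level is M06-2X/def2-TZVP//B3LYP-D3(BJ)/def2-SVP in the gas phase and the energies are given in electronic energy, unless something else is named; a barrier is counted from the separated molecules. I take the balance of the whole step: the two sides show a reaction energy in electronic energy between the separate, relaxed molecules of the two sides at M06-2X/def2-TZVP//B3LYP-D3(BJ)/def2-SVP in the gas phase that comes to -36.9 kcal/mol.

One figure is left, the climb to the saddle point. The calculation gives a barrier in electronic energy above the separated molecules at M06-2X/def2-TZVP//B3LYP-D3(BJ)/def2-SVP in the gas phase that comes to 13.9 kcal/mol. The blind forecast of 11.0 kcal/mol for the barrier in electronic energy above the separated molecules at M06-2X/def2-TZVP//B3LYP-D3(BJ)/def2-SVP in the gas phase lies 2.9 kcal/mol under the calculated value.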